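`Clc1ccc(/[CH:2]=[S+:1]/[O-:7])cc1.c1coc([C:8]#[CH:6])n1>>Clc1ccc([C@@H:2]2[S:1][O:7][CH:6]=[C:8]2c2ncco2)cc1`

`CC(C)/[CH:2]=[S+:1]/[O-:7].c1coc([C:8]#[CH:6])n1>>CC(C)[C@@H:2]1[S:1][O:7][CH:6]=[C:8]1c1ncco1`

The two reactions shown share their class: either one, taken from left to right as drawn, is a 1,3-dipolar cycloaddition of a sulfine (a thiocarbonyl oxide) to an alkyne.

Both the 4-chlorophenyl member and the isopropyl member have the same alkyne on the left-hand side, `[CH:6]#[C:8]c1ncco1`, with the triple bond C8-C6, an oxazole ring on C8 and a hydrogen on C6. Beside it stands a sulfine, a chain of the three atoms C2, S1 and O7, with a double bond C2-S1, a positive formal charge on S1 and a negative formal charge on O7. The right-hand side of each reaction is a single neutral molecule, `Clc1ccc([C@@H:2]2[S:1][O:7][CH:6]=[C:8]2c2ncco2)cc1` in the 4-chlorophenyl member and `CC(C)[C@@H:2]1[S:1][O:7][CH:6]=[C:8]1c1ncco1` in the isopropyl member, with a ring of five atoms in the sequence C2, S1, O7, C6, C8. Two bonds are new on that side, C2-C8 and O7-C6, and they close the ring. C2-S1 drops to a single bond, and C8-C6 is a double bond in the ring. No connection between atoms is gone, and both formal charges have disappeared. The one group that is changed is the substituent on C2: a 4-chlorophenyl group in the 4-chlorophenyl member, an isopropyl group in the isopropyl member. On each side of each reaction this group is bonded directly to C2, an atom whose bonds change. Within the 4-chlorophenyl group, the chlorine stands on the ring carbon para to the carbon bonded to C2.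

The structures of reactants and products were optimised once, in the gas phase, and both media use them; the reaction energies compared are electronic ones, from the single level B3LYP-D3(BJ)/def2-SVP; both reaction energies are defined alike: the difference between the separate, relaxed molecules of the two sides, with the left-hand side subtracted; which member has the lower, that is the more negative, reaction energy is said only for differences above 1.0 kcal/mol. In the gas phase the reaction energy of the 4-chlorophenyl member is -68.5 kcal/mol and that of the isopropyl member -73.6 kcal/mol; the difference comes to 5.1 kcal/mol, and the lower value belongs to the isopropyl member. In a conductor-like polarizable continuum model of toluene the 4-chlorophenyl member shows a reaction energy of -65.7 kcal/mol, the isopropyl member one of -70.4 kcal/mol, so that the isopropyl member lies 4.7 kcal/mol lower. The isopropyl member's reaction energy less the 4-chlorophenyl member's equals the energy of an exchange on paper, in which the isopropyl member's reaction runs forwards and the 4-chlorophenyl member's backwards. As the medium changes, the 4-chlorophenyl member's reaction energy shifts by +2.8 kcal/mol, the isopropyl member's by +3.2 kcal/mol; the difference reads -5.1 kcal/mol in the gas phase and -4.7 kcal/mol in the conductor-like model of toluene and so changes by 0.4 kcal/mol. For this class the count runs over 566 pairs, which draw on 461 reactions: by size, reaction energies shift by 2.5 kcal/mol in the median and differences change by 0.3 kcal/mol; eight in ten differences change by no more than 0.5 kcal/mol; a lower member is named in the gas phase in 435 pairs; in the conductor-like model of toluene that member stays lower in 422, gives way in none, and the call is too close in 13; this pair was itself counted. Looking ahead to the next pair of this class, carry the difference in the gas phase over unchanged; eight times out of ten the difference in the conductor-like model of toluene lies within 0.5 kcal/mol of that; of the 435 ranked pairs the ranking survives in 422; one reaction energy alone shifts by 2.5 kcal/mol in the median, at least double the 0.3 kcal/mol of a difference; the 0.5 kcal/mol reflects how the differences scatter, not how accurate the continuum model is. For this pair the rule is off by 0.4 kcal/mol, a miss within the 0.5 kcal/mol that covers eight pairs in ten; the isopropyl member stays the lower member, in the gas phase and in the conductor-like model of toluene.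

How often such an estimate holds was counted on some computed cases of the class; for further cases it may hold less often.

A basis as small as def2-SVP describes oxidised sulfur poorly. On the same geometries the more reliable ωB97M-V/def2-TZVP gives gas-phase reaction energies of -58.5 kcal/mol for the 4-chlorophenyl member and -59.9 kcal/mol for the isopropyl member. In toluene, by the same solvent shifts as above, they become -55.7 kcal/mol for the 4-chlorophenyl member and -56.7 kcal/mol for the isopropyl member, so there the two reaction energies are too close to rank.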